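`O/[N:5]=[CH:4]\[CH:3]=[CH:1]\O`

Hydroxyl groups sit on both ends of the reacting chain: one on N5, one on C1. C1 also carries one hydrogen, while C3 and C4, between the two ends, carry one hydrogen each and no other group. The step as drawn is `O/[N:5]=[CH:4]\[CH:3]=[CH:1]\O>>O[N:5]1[CH:4]=[CH:3][CH:1]1O`. By its class are meant the steps of two public data sets, computed anew, that share its pattern of bonds formed, broken and changed in order between the same elements.

Start with the reactant. It's an open chain of four heavy atoms in the order N5, C4, C3, C1, with a hydroxyl oxygen hanging off each end, and it has no ring anywhere. Two double bonds are drawn, C4-N5 and C1-C3, with the single bond C3-C4 between them. N5 is bonded to C4 and to its hydroxyl oxygen, and it bears no hydrogen. C1 is bonded to C3, its hydroxyl oxygen and its hydrogen. No atom has a formal charge in either structure. Reactant and product are isomers: both hydroxyl groups keep their places, and every hydrogen stays on the atom that holds it in the reactant.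

Now the changes, all within those four atoms. C1-N5 forms, linking the two ends of the chain. C1-C3 drops to a single bond. C3-C4 rises to a double bond. C4-N5 drops to a single bond. At the saddle point the reacting atoms form a ring of four atoms.

The product has a four-membered ring containing one nitrogen and three carbons. N5 now bears two ring bonds and its hydroxyl group, and C1 is a saturated ring carbon with four different neighbours.

Electronic energies in the gas phase, barriers from the minimum at the reactant end of the path; both levels on geometries from B3LYP-D3(BJ)/def2-SVP. Between M06-2X/def2-TZVP and ωB97M-V/def2-TZVP this step's barrier moves by -1.6 kcal/mol: from 58.6 kcal/mol to 57.0 kcal/mol. Among the 261 steps of its class computed alike the median move is -1.6 kcal/mol; between -2.2 kcal/mol and -1.2 kcal/mol lie eight of ten: this step lies inside that span. What to allow for on a next step of this class computed alike: 0.6 kcal/mol around the barrier at M06-2X/def2-TZVP with the class's median added, as in eight of ten or more of these steps. For this step the sum is 57.0 kcal/mol and the barrier at ωB97M-V/def2-TZVP 57.0 kcal/mol: 0.0 kcal/mol apart, within the allowance; with nothing added the two barriers lie 1.6 kcal/mol apart; this step is one of the 261 steps counted.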